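Take the step as drawn: `N1(C[C@@H]([N:5](CC(C)C)CC1)C1=NCCN1)CC(C)C.[CH3:2][Br:6]>>CC(C)CN1CC[N@@+:5](CC(C)C)([CH3:2])[C@@H](C2=NCCN2)C1.[Br-:6]`. Look first at N5, the reacting nitrogen. It carries an isobutyl group, and the ring carbon next to it carries a second ring. What does the substrate hold overall? A ring of six atoms, two of them nitrogen, and attached to it a ring of five atoms, also with two nitrogens. Now the other partner: C2 is the methyl carbon of the bromomethane, bonded to three hydrogens and to Br6. Which bonds change? N5-C2 forms and C2-Br6 breaks. In the product N5 bears four carbons and a positive charge, and a bromide ion stands beside it.

As drawn, the step is a halide displacement at carbon by a tertiary amine.

What is open here? How high is the barrier of this step? Is that one number, or several? Which kind of energy do you quote, and from which zero do you count?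

For this step, counting starts at the separate molecules, in gas-phase electronic energy, unless said otherwise. The coordinates and energies were computed with OrbMol v2 (a neural network potential). Take the saddle point, then: this step has a barrier of 19.0 kcal/mol in electronic energy above the isolated molecules. The path was traced from one initial conformer.

What happens when you leave bare electronic energy for free energy? The barrier counted from the separated molecules goes up by 14.8 kcal/mol once free energy (low modes after Grimme, 298 K, 1 atm) takes the place of electronic energy. Low modes after Grimme means that each vibration's entropy lies between that of a harmonic oscillator and that of a free rotor, the softer the vibration the closer to the rotor, while zero-point energy and enthalpy stay harmonic. You now read a barrier of 33.8 kcal/mol in free energy above the isolated molecules.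

Now move the zero. How far apart do the two zeros lie? Counting from the partners' complex instead of the separate molecules puts 5.6 kcal/mol on the electronic barrier. For the same saddle point you can quote a barrier of 24.6 kcal/mol in electronic energy above the complex of both partners. And the fourth number for this one saddle point? You can quote a barrier of 27.7 kcal/mol in free energy above the complex of both partners. The potential aims to copy ωB97M-V/def2-TZVPD.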